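Trifluoromethoxy member: `FC(F)(F)OC[C:8]1([Cl:4])[N:1]=[N:6]1>>FC(F)(F)OC[C:8][Cl:4].[N:1]#[N:6]`. Ethoxycarbonyl member: `CCOC(=O)C[C:8]1([Cl:4])[N:1]=[N:6]1>>CCOC(=O)C[C:8][Cl:4].[N:1]#[N:6]`.

The pair shown is made of two reactions of a single class: each time, from left to right as drawn, a loss of dinitrogen from a diazirine to a carbene.

Same core in both reactions: a three-membered ring with a double bond between its two nitrogens. The ring carbon is C8, the nitrogens are N1 and N6, and C8 also carries Cl4 and a methylene carbon. That is the whole left-hand side, one molecule, for the trifluoromethoxy member and the ethoxycarbonyl member alike. The right-hand side is two separate molecules each time: a dinitrogen molecule made of N1 and N6, and an open-chain fragment in which C8 has two neighbours, Cl4 and the methylene carbon. Gone on the right: C8-N1 and C8-N6, so the ring is gone too. No bond joins a new pair of atoms. The one new thing is a third bond between N1 and N6, drawn double on the left and triple on the right. Now the changed group. The trifluoromethoxy member has it bonded through oxygen to the methylene carbon; the ethoxycarbonyl member has it bonded through its carbonyl carbon to that same methylene carbon. On both sides of both reactions the group sits one carbon away from C8, on the methylene, and holds none of the atoms whose bonds change.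

Right-hand side less left-hand side, taken between the separate, relaxed molecules of the two sides: that is either member's reaction energy; reactants and products keep the structures optimised at B3LYP-D3(BJ)/def2-SVP, at whichever level their energy is computed; two reaction energies within 1.0 kcal/mol of each other are too close to call; otherwise the more negative one is named as the lower; only the level changes; the reaction energies stay electronic and in the gas phase.

For the reaction energy at B3LYP-D3(BJ)/def2-SVP the calculation returns 11.7 kcal/mol for the trifluoromethoxy member and 15.1 kcal/mol for the ethoxycarbonyl member, so that the trifluoromethoxy member lies 3.4 kcal/mol lower.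

At B3LYP-D3(BJ)/def2-TZVP, 3.6 kcal/mol is computed as the reaction energy of the trifluoromethoxy member, 6.6 kcal/mol as that of the ethoxycarbonyl member: a difference of 3.0 kcal/mol, and the trifluoromethoxy member lies lower.

On paper, the ethoxycarbonyl member's reaction forwards and the trifluoromethoxy member's backwards add up to an exchange, whose energy is the ethoxycarbonyl member's reaction energy less the trifluoromethoxy member's.

The step from B3LYP-D3(BJ)/def2-SVP to B3LYP-D3(BJ)/def2-TZVP changes the reaction energy of the trifluoromethoxy member by -8.1 kcal/mol and that of the ethoxycarbonyl member by -8.5 kcal/mol; the difference was +3.4 kcal/mol and becomes +3.0 kcal/mol: a change of 0.4 kcal/mol.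

For 102 counted pairs from 78 reactions of the class, the median sizes are 7.7 kcal/mol for the shift of a reaction energy and 0.4 kcal/mol for the change of a difference; in eight pairs out of ten the change stays at 0.8 kcal/mol or less; ranking is possible at B3LYP-D3(BJ)/def2-SVP for 64 pairs: at B3LYP-D3(BJ)/def2-TZVP the ranking comes out the same in 55, opposite in none, too close to call in 9; this pair was itself counted for the class.

If a further pair from the class is to be judged, the difference at B3LYP-D3(BJ)/def2-TZVP can be put equal to the one at B3LYP-D3(BJ)/def2-SVP, a rule that is off by 0.8 kcal/mol or less eight times out of ten; of the 64 ranked pairs the ranking survives in 55; for a single reaction energy the median shift is 7.7 kcal/mol: at least twice a difference's 0.4 kcal/mol; whether either level is right in itself, these counts do not say.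

For this pair the rule is off by 0.4 kcal/mol, a miss within the 0.8 kcal/mol that covers eight pairs in ten; the ranking is the same both times: the trifluoromethoxy member lies lower at B3LYP-D3(BJ)/def2-SVP and at B3LYP-D3(BJ)/def2-TZVP.

How often such an estimate holds was counted on some computed cases of the class; for further cases it may hold less often.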